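`CC(C)(C[CH:3](C)N)[CH:4]=[O:2]`

The bonds of this step change in a ring of four reacting atoms at the saddle point, C3, C4, O2 and H3, and the reaction as drawn is `CC(C)(C[CH:3](C)N)[CH:4]=[O:2]>>CC1(C)C[C:3](C)(N)[CH:4]1[OH:2]`. A carbon-carbon bond forms, a hydrogen-oxygen bond forms, a carbon-hydrogen bond breaks and a carbon-oxygen double bond becomes a single bond: this step and the other members of its class, steps that start from one molecule, taken from two public data sets and computed anew, share this pattern of bonds. In the steps of one class the same bonds change and the same ones share an atom; the members have at most 10 non-hydrogen atoms. The starting molecule, `CC(C)(C[CH:3](C)N)[CH:4]=[O:2]`, is an open-chain amino aldehyde. C4 is the aldehyde carbon: it carries one hydrogen, is double-bonded to O2, and is joined to a carbon bearing two methyl groups. From that carbon a methylene group leads to C3, which carries a methyl group, the amino group and H3. Along the chain, C3 and C4 have those two carbons between them. In the step, C3-H3 breaks and O2-H3 forms, which puts H3 on the aldehyde oxygen. C3-C4 forms, joining the amine-bearing carbon to the aldehyde carbon, and C4-O2 drops to a single bond. The product, `CC1(C)C[C:3](C)(N)[CH:4]1[OH:2]`, has a new ring of four carbons: C3, C4, the methylene carbon and the dimethyl carbon. In it C4 bears a hydroxyl group and one hydrogen, and C3 bears the methyl and amino groups with no hydrogen left. The two barriers are taken from the minimum at the reactant end of the path; one level serves throughout, B3LYP-D3(BJ)/def2-SVP in the gas phase, for geometries and harmonic frequencies too; in this class one molecule passes through the saddle point. The zero-point energy is the vibrational energy left at absolute zero; the saddle point's share less the starting point's is added to the electronic barrier. This step's barrier is 80.6 kcal/mol in electronic energy and 77.3 kcal/mol with zero-point energy: a correction of -3.3 kcal/mol. 96 of this class's steps give a median correction of -3.5 kcal/mol; their middle four fifths span -4.5 kcal/mol to -2.6 kcal/mol; the step told here lies inside that range. The rule to carry over: electronic barrier less 3.5 kcal/mol gives the barrier with zero-point energy, within 1.0 kcal/mol for at least four in five counted steps. The rule's answer for this step is 77.1 kcal/mol, the calculated barrier 77.3 kcal/mol; they part by 0.2 kcal/mol: inside the margin.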